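`C=C/[CH:3]=[N+:7](/C)[O-:4].CO/[CH:2]=[CH:8]/C>>C=C[C@H:3]1[N:7](C)[O:4][C@@H:8](C)[C@@H:2]1OC`

`C=C/[CH:3]=[N+:7](/C)[O-:4].C/[CH:8]=[CH:2]/C(F)(F)F>>C=C[C@@H:3]1[N:7](C)[O:4][C@H:8](C)[C@H:2]1C(F)(F)F`

Each of the two reactions drawn here, read from left to right, is a 1,3-dipolar cycloaddition of a nitrone to an alkene.

The single change between the two structures is the group on C2 of the alkene: a methoxy group in the methoxy member, a trifluoromethyl group in the trifluoromethyl member. Everything else in the drawings is common to both. The nitrone carries a vinyl group on C3 and a methyl group on N7; C3 and N7 are joined by a double bond, N7 bears a formal positive charge, and O4 bears a formal negative charge. In the alkene, C2 and C8 are joined by a double bond, with a methyl group on C8 and the varied group on C2, the two lying trans across it. In both members two bonds form: C3-C2 forms, and O4-C8 forms. C3-N7 drops to a single bond, and C2-C8 drops to a single bond. No bond breaks. The varied group stands directly on C2, an atom that takes on a new bond. Each product is a neutral ring of five atoms, running C3, N7, O4, C8, C2, with a vinyl group on C3, a methyl group on N7, a methyl group on C8, and the methoxy or trifluoromethyl group on C2.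

Which barrier is the lower is said only for gaps over 1.0 kcal/mol; the numbers compared are electronic energies in the gas phase; for either member a barrier is the height above the separated molecules; the geometries come from B3LYP-D3(BJ)/def2-SVP for both levels.

For the methoxy member the barrier at B3LYP-D3(BJ)/def2-SVP is 13.8 kcal/mol, for the trifluoromethyl member it is 6.9 kcal/mol: the two lie 6.9 kcal/mol apart, and the trifluoromethyl member has the lower barrier.

At B3LYP-D3(BJ)/def2-TZVP the barrier is 19.5 kcal/mol for the methoxy member and 13.8 kcal/mol for the trifluoromethyl member: the two lie 5.7 kcal/mol apart, and the trifluoromethyl member has the lower barrier.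

Going from B3LYP-D3(BJ)/def2-SVP to B3LYP-D3(BJ)/def2-TZVP, the barrier of the methoxy member moves by +5.7 kcal/mol, that of the trifluoromethyl member by +6.9 kcal/mol; with its sign, as the trifluoromethyl member's barrier less the methoxy member's, the gap reads -6.9 kcal/mol and then -5.7 kcal/mol: a move of 1.2 kcal/mol.

Among 348 counted pairs that 443 reactions of the class form, the same change of level moves a barrier by 5.6 kcal/mol in the median and a pair's gap by 0.5 kcal/mol, sizes without sign; eight of ten gaps move by 1.0 kcal/mol or less; 252 of the pairs have a gap that is called at B3LYP-D3(BJ)/def2-SVP: at B3LYP-D3(BJ)/def2-TZVP the order is kept in 223 of these, turned round in 2 and too close to call in 27; the class's count takes in this pair too.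

With a further pair of the class in view, the estimate of the gap at B3LYP-D3(BJ)/def2-TZVP is the gap at B3LYP-D3(BJ)/def2-SVP, to within 1.0 kcal/mol in eight cases of ten; against a gap's 0.5 kcal/mol, a barrier's own median move is 5.6 kcal/mol: twice as much or more; these numbers leave aside how near either level comes to the truth.

Worked on this pair: a move of 1.2 kcal/mol, beyond the allowance of 1.0 kcal/mol; the trifluoromethyl member has the lower barrier at B3LYP-D3(BJ)/def2-SVP and at B3LYP-D3(BJ)/def2-TZVP alike: the order holds.

How often such an estimate holds was counted on some computed cases of the class; for further cases it may hold less often.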